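What could the forecaster see? The two drawn structures, the bonds that change, the method and the medium. It saw no geometry of the saddle point and no energy. I put myself in the same seat and read the drawing.

The reactant is `[H]/N=[C:6]1/[NH:9][C:3]1(C=O)[CH3:5]`. It holds a ring of three atoms: C3, C6 and N9. C3 carries the methyl carbon C5 and the aldehyde group. C6 carries the imine nitrogen outside the ring. The product is `[H]/N=[C:6]([CH3:5])\[C:3](C=O)=[N:9]/[H]`. There the ring is gone. The methyl carbon sits on C6. C3 is drawn with a double bond to N9.

I list the changes. C5-C6 forms. C5-C3 breaks. C6-N9 breaks. C3-N9 rises to a double bond. The reacting atoms C5, C3, N9 and C6 make up a ring of four atoms at the transition state. That is all the drawing gives me.

Now the forecaster's reasoning. The forecaster mistook C6-N9 for the weakest bond of the ring, but conjugation with the imine strengthens that bond, and the weakest is probably C3-N9. It reasoned that the lone pair on N9 could build a double bond to C3 while C6-N9 loosened. The forecaster thought that the outer imine nitrogen would feed electron density into C6. To the forecaster, C6 should then attract the methyl group with its bonding pair. It expected the ring bond to be well stretched at the transition state, and it expected the methyl group to bridge C3 and C6. The new bond to C6 was expected to be still long there. On the barrier, the forecaster reasoned that methyl would be a poor migrating group. It thought that the shift would have to happen in a distorted ring, so the forecaster expected that a strongly downhill reaction would not make the step easy. On the position, the forecaster argued that the release of energy should put the transition state before the middle. It thought the stretched ring bond would pull the other way, so the forecaster guessed central.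

I commit to that picture and turn to the geometry. The calculation gives lengths of 2.18 Å for C5-C6 and 1.85 Å for C5-C3 and 2.46 Å for C6-N9 at the transition state. The methyl carbon has two partners there, and C5-C3 at the transition state, 1.85 Å, is shorter than C5-C6, 2.18 Å.

Next question: how far has each bond changed? I need a definition: bond orders are Wiberg bond orders in the IAO basis and charges are IAO charges, at B3LYP-D3(BJ)/def2-SVP on the data set's geometries. With that in hand, C6-N9 has made 83% of its change in bond order at the transition state. For the methyl carbon's two bonds, C5-C3 has made 49% of its change in bond order, and C5-C6 has made 28% of its change in bond order. The calculation also gives C3-N9 with a bond order of 1.39. Over all of them, the three forming and breaking bonds have made 53% of their change in bond order on average. The spread among them is expressed by a synchronicity of 0.72 at the transition state.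

Where does the charge sit? The calculation puts -0.40 e on C5 at the transition state and 0.28 e on C6. On the other two ring atoms it puts -0.64 e on N9 and 0.09 e on C3.

Now the energies. A convention comes before any of them: the level is B3LYP-D3/TZVP in the gas phase and the energies are given in electronic energy, unless something else is named; a barrier is counted from the reactant as the data set optimised it on its own. The saddle point and the energies, at B3LYP-D3/TZVP, come from the RGD1 data set, which assigned the saddle point to this reaction with a trained classifier and reports no path followed from it at a DFT level; ours, on the data set's geometries, are the bond orders and charges, at B3LYP-D3(BJ)/def2-SVP. How high is the climb? The calculation gives a barrier of 60.9 kcal/mol in electronic energy at B3LYP-D3/TZVP in the gas phase (above the reactant as the data set optimised it on its own). Between the two sides it gives a reaction energy of -21.1 kcal/mol in electronic energy at B3LYP-D3/TZVP in the gas phase (between the molecules of the two sides, each as the data set optimised it on its own). For the way back it gives a reverse barrier of 82.0 kcal/mol in electronic energy at B3LYP-D3/TZVP in the gas phase (above the product as the data set optimised it on its own).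

I go through the items one at a time. On the position of the saddle point: the blind forecast that the transition state would be central holds: the saddle point is central. On the new bond of the methyl carbon: the blind forecast of 2.15 Å for C5-C6 at the transition state is 0.03 Å shorter than the calculated value and counts as a hit. On the ring bond: the forecast of 2.00 Å for C6-N9 is 0.46 Å shorter than the calculated value. On the height: the blind forecast of 33.0 kcal/mol for the barrier in electronic energy at B3LYP-D3/TZVP in the gas phase (above the reactant as the data set optimised it on its own) lies 27.9 kcal/mol under the calculated value.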